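Let us start with what stands on the board. The reactant `CC/[CH:4]=[CH:2]/[O:3][CH2:6]/[CH:9]=[CH:5]/C` is an ether: O3 links the vinylic carbon C2 to the methylene carbon C6. On one side of the oxygen C2 is doubly bonded to C4, and C4 bears an ethyl group. On the other side C6 is joined to C9, C9 is doubly bonded to C5, and C5 bears a methyl group. The product `CC[C@@H:4]([C@H:5](C)[CH:9]=[CH2:6])[CH:2]=[O:3]` is an aldehyde with a vinyl group. Reading from one drawing to the other, C4-C5 forms and O3-C6 breaks. C2-O3 rises to a double bond and so does C6-C9. C4-C2 drops to a single bond, and C9-C5 drops to a single bond too. In the calculation the reacting atoms form a ring of six at the transition state, a chair.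

How high is the barrier, and what do we mean when we say the barrier? We need a convention here: the level is ωB97M-V/def2-TZVP//B3LYP-D3(BJ)/def2-SVP in the gas phase and the energies are given in electronic energy, unless something else is named; a barrier is counted from the reactant at its lowest located minimum. For this saddle point we then write down a barrier in electronic energy above the reactant at its lowest located minimum at ωB97M-V/def2-TZVP//B3LYP-D3(BJ)/def2-SVP in the gas phase that comes to 32.4 kcal/mol.

From where do we count? The path itself ends in a minimum on the reactant side, and counting from that point the computed value is a barrier in electronic energy above the minimum at the reactant end of the path at ωB97M-V/def2-TZVP//B3LYP-D3(BJ)/def2-SVP in the gas phase that comes to 31.2 kcal/mol.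

Now we walk through the kinds of energy. Zero-point energy is the vibrational energy that a molecule keeps even in its lowest vibrational state. With that term added, going from electronic energy to electronic energy with zero-point energy at B3LYP-D3(BJ)/def2-SVP in the gas phase lowers the barrier, counted from the reactant at its lowest located minimum, by 1.5 kcal/mol. The ladder continues with a barrier in electronic energy with zero-point energy above the reactant at its lowest located minimum at ωB97M-V/def2-TZVP//B3LYP-D3(BJ)/def2-SVP in the gas phase that comes to 30.9 kcal/mol. Next, going from electronic energy to enthalpy at B3LYP-D3(BJ)/def2-SVP in the gas phase lowers the barrier, counted from the reactant at its lowest located minimum, by 1.9 kcal/mol. What does the free energy do? Here going from electronic energy to free energy (harmonic, 1 atm) at B3LYP-D3(BJ)/def2-SVP in the gas phase moves the barrier, counted from the reactant at its lowest located minimum, by 0.3 kcal/mol, which counts as about the same. On the board that is a barrier in free energy (harmonic, 1 atm) above the reactant at its lowest located minimum at ωB97M-V/def2-TZVP//B3LYP-D3(BJ)/def2-SVP in the gas phase that comes to 32.1 kcal/mol. How does the treatment of the low modes matter? We find that going from electronic energy to free energy (low modes after Grimme, 1 atm) at B3LYP-D3(BJ)/def2-SVP in the gas phase moves the barrier, counted from the reactant at its lowest located minimum, by 0.7 kcal/mol, which counts as about the same. Changing the standard state as well, we end with a barrier in free energy (low modes after Grimme, 1 M) above the reactant at its lowest located minimum at ωB97M-V/def2-TZVP//B3LYP-D3(BJ)/def2-SVP in the gas phase that comes to 31.7 kcal/mol.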